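`C=[C:2]([CH:7]=[CH2:4])[C:5]1([NH2:6])CN1`

You start from the bonds to make and break, C4-H6 to make, N6-H6 and C5-C2 to break, and you read them off `C=[C:2]([CH:7]=[CH2:4])[C:5]1([NH2:6])CN1>>C=[C:2]=[CH:7][CH3:4].[H]/[N:6]=[C:5]1/CN1`. A carbon-hydrogen bond forms, a carbon-carbon bond breaks, a hydrogen-nitrogen bond breaks, a carbon-carbon single bond becomes a double bond, a carbon-nitrogen single bond becomes a double bond and a carbon-carbon double bond becomes a single bond: this pattern the step shares with the other members of its class, steps that start from one molecule, all from two public data sets, all recomputed at one level. For the class it counts which bonds change and which of them share an atom, nothing else in the molecule; no member has more than 10 non-hydrogen atoms. What do you have in front of you? One molecule, `[CH2:4]=[CH:7][C:2](=C)[C:5]1([NH2:6])CN1`, built on a ring of three atoms: C5, a methylene carbon and a nitrogen that bears one hydrogen. What sits on C5? Two groups outside the ring. One is an amino group, whose nitrogen N6 bears two hydrogens, one of them H6. The other is a diene chain joined through C2. In that chain, C2 bears a methylene group by a double bond and is singly bonded to C7, and C7 bears one hydrogen and a double bond to the methylene carbon C4. Which atom takes H6? C4: N6-H6 breaks and C4-H6 forms. C5-C2 breaks as well, and that cut gives two molecules. Which bonds change order? C7-C2 rises to a double bond, C7-C4 drops to a single bond, and C5-N6 rises to a double bond. At the saddle point the reacting atoms H6, N6, C5, C2, C7 and C4 form a ring of six atoms. What do you end with? The allene `C=[C:2]=[CH:7][CH3:4]`, with C2 as its central carbon and C4 as a methyl carbon, and the imine `[H]/[N:6]=[C:5]1/CN1`, where C5 bears a double bond to N6 and N6 bears one hydrogen. In this class one molecule passes through the saddle point; its barriers here are measured from the minimum at the reactant end of the path, at B3LYP-D3(BJ)/def2-SVP, on that level's own geometries and harmonic frequencies, the gas ideal at 1 atm, 298.15 K. Three terms lead from the electronic barrier to the free energy of activation: zero-point energy, thermal enthalpy, and minus the temperature times the entropy, each as a change. This step's barrier: 67.3 kcal/mol in electronic energy, 62.4 kcal/mol in free energy; the correction is -4.9 kcal/mol. In the 44 steps counted for this class the median correction is -4.2 kcal/mol, four in five from -5.0 kcal/mol to -2.7 kcal/mol; this step's correction lies inside that range. To estimate a further step of this class, take 4.2 kcal/mol off its electronic barrier and expect to be within 1.5 kcal/mol, as for at least four in five counted steps. On this step the rule predicts 63.1 kcal/mol, the calculation finds 62.4 kcal/mol, 0.7 kcal/mol away, inside the margin. B3LYP-D3(BJ)/def2-SVP puts this step's electronic barrier too low: on the same geometries ωB97M-V/def2-TZVP gives 74.9 kcal/mol.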